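`C/[CH:7]=[N+:2](/C)[O-:8].C[C:6](CO)=[CH2:5]>>C[C@H:7]1[N:2](C)[O:8][CH2:5][C@@:6]1(C)CO`

`C/[CH:7]=[N+:2](/C)[O-:8].CO[C:6](C)=[CH2:5]>>CO[C@@:6]1(C)[C@@H:7](C)[N:2](C)[O:8][CH2:5]1`

Taken from left to right as drawn, each of the two reactions is a 1,3-dipolar cycloaddition of a nitrone to an alkene.

The hydroxymethyl member and the methoxy member start from the same nitrone, in which a C7-N2 double bond ends at N2, the atom of formal positive charge, and O8, the atom of formal negative charge, is attached to N2. Its partner on the left-hand side is an alkene with a C6-C5 double bond, where C5 is a methylene end and C6 carries a methyl group and the varied group. The right-hand side of each reaction is a single molecule, an uncharged ring of five atoms in the sequence C7, N2, O8, C5, C6. Two bonds are new on that side: C7-C6 forms between the nitrone carbon and the substituted alkene carbon, and O8-C5 forms between the nitrone oxygen and the methylene end. C7-N2 drops to a single bond, and C6-C5 drops to a single bond. The one group that changes stands on C6: the hydroxymethyl member has a hydroxymethyl group there, joined through its carbon, and the methoxy member has a methoxy group, joined through its oxygen. On the left-hand side, that group sits on an alkene carbon; on the right-hand side, on the ring atom between C7 and C5.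

At neither level is a structure relaxed again: reactants and products stand as optimised at B3LYP-D3(BJ)/def2-SVP; for both members the reaction energy is taken between the separate, relaxed molecules of the two sides, right-hand side less left-hand side; what is compared throughout is the electronic reaction energy in the gas phase; lower means more negative or less positive, and a lower member is named only where the two differ by more than 1.0 kcal/mol. For the reaction energy at M06-2X/def2-TZVP the calculation returns -31.7 kcal/mol for the hydroxymethyl member and -22.5 kcal/mol for the methoxy member: a difference of 9.2 kcal/mol, and the hydroxymethyl member lies lower. The hydroxymethyl member's reaction energy at ωB97M-V/def2-TZVP amounts to -33.3 kcal/mol, the methoxy member's to -24.2 kcal/mol; the two differ by 9.1 kcal/mol, with the hydroxymethyl member the lower. On paper, the methoxy member's reaction forwards and the hydroxymethyl member's backwards add up to an exchange, whose energy is the methoxy member's reaction energy less the hydroxymethyl member's. The hydroxymethyl member's reaction energy shifts by -1.6 kcal/mol between M06-2X/def2-TZVP and ωB97M-V/def2-TZVP; the methoxy member's shifts by -1.7 kcal/mol: the difference goes from +9.2 kcal/mol to +9.1 kcal/mol, a change of 0.1 kcal/mol. In this class, where 534 pairs of 643 reactions are counted, the median sizes are 1.7 kcal/mol for the shift of a reaction energy and 0.3 kcal/mol for the change of a difference; in eight pairs out of ten the change stays at 0.6 kcal/mol or less; a lower member is named at M06-2X/def2-TZVP in 381 pairs; at ωB97M-V/def2-TZVP that member stays lower in 357, gives way in none, and the call is too close in 24; the pairs counted for the class include this pair. For a pair of the class that was not counted, take the difference at ωB97M-V/def2-TZVP to be its value at M06-2X/def2-TZVP: within 0.6 kcal/mol of that value eight times out of ten; in 357 of the 381 ranked pairs the lower member stays the same; for a single reaction energy the median shift is 1.7 kcal/mol: at least twice a difference's 0.3 kcal/mol; whether either level is right in itself, these counts do not say. Carried over unchanged, this pair's difference would be off by 0.1 kcal/mol, within the 0.6 kcal/mol allowed; the hydroxymethyl member stays the lower member, at M06-2X/def2-TZVP and at ωB97M-V/def2-TZVP.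

How often such an estimate holds was counted on some computed cases of the class; for further cases it may hold less often.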